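On seeing `c1(cc(nn1[CH2:7]C)-c1c2c(cccc2)ccc1)-c1ccccn1.C1([N:2]([O:4])C(=O)c2ccccc21)=O>>C[CH:7]n1c(-c2ncccc2)cc(n1)-c1c2ccccc2ccc1.[OH:4][N:2]1C(c2c(cccc2)C1=O)=O`, the forecaster reasoned that the oxygen radical of the phthalimide oxyl would be electrophilic. The forecaster was shown the structures, the changing bonds, the method and what was asked, but no number. Read left to right, the step is a hydrogen atom transfer to the phthalimide N-oxyl radical.

How easily should C7 give up its hydrogen? The forecaster reasoned that the adjacent ring nitrogen would weaken C7-H7. It thought the new radical should also spread somewhat into the pyrazole. The forecaster argued that this nitrogen would donate less than an amine nitrogen, since its lone pair should be committed to the ring. It also expected the nearby pyridyl group to twist and limit overlap. On the other side, the forecaster judged the H7-O4 bond of the hydroxy imide relatively weak for its kind.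

How high should the climb be? The forecaster expected some help from partial charge transfer between the electron-rich heteroaryl substrate and the electrophilic oxyl. It argued that stacking between the flat imide and the large aromatic surface would be partly lost as the oxyl oxygen reaches the hydrogen, and that this loss should add to the barrier. The forecaster concluded with a figure drawn from typical barriers for this radical abstracting an activated hydrogen.

How should the transition state look? The forecaster expected it to be slightly late. It pictured C7-H7 stretched and H7-O4 short of its final length.

What does the calculation give for the barrier? Here gas-phase electronic energy is meant, counted from the partners' complex. A neural network potential named OrbMol v2 supplied energies and geometries. The potential imitates ωB97M-V/def2-TZVPD. Electronic energies were corrected by a small network taught on similar steps at the potential's target DFT level. For this step the computation yields an activation barrier of 23.5 kcal/mol. The blind forecast of 15.0 kcal/mol for the barrier was 8.5 kcal/mol too low. Just one starting arrangement and conformer of the partners was followed.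

And the energy of the step as a whole? The calculation returns an energy change of 11.3 kcal/mol from one end of the path to the other, the products lying together as one complex.

What of the oxyl's own bond? The optimised structures have N2-O4 measuring 1.25 Å at the start of the path, then N2-O4 measuring 1.33 Å in the transition structure and N2-O4 measuring 1.37 Å in the path's last minimum.

Now the bond that breaks. The reactant has C7-H7 at 1.09 Å at the path's start, and the saddle point shows C7-H7 of length 1.32 Å in the transition structure. The guess of 1.32 Å for C7-H7 proved right to the printed digit.

Last comes the bond that forms. The product has H7-O4 of length 0.98 Å at the path's product end, and the saddle point shows H7-O4 measuring 1.22 Å at the saddle point. The guess of 1.19 Å for H7-O4 came out 0.03 Å too short. Electronic energies contain no zero-point energy, while a hydrogen moves in this step.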